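In the reaction `[BH3-:3][NH3+:9].COC/[N:5]=[CH:2]/c1ccccc1>>[BH2:3][NH2:9].COC[NH:5][CH2:2]c1ccccc1`, the imine carbon C2 bears a phenyl ring and one hydrogen, and the imine nitrogen N5 bears a methoxymethyl group, whose methylene carbon links N5 to the ether oxygen. The step drawn here, read from left to right, is a transfer of two hydrogens from an amine borane to an imine. The molecule that supplies the hydrogens is ammonia borane, in which boron B3, with three hydrogens, is joined to nitrogen N9, also with three hydrogens. As drawn, B3 carries a formal negative charge and N9 a formal positive charge. H3 is one of the hydrogens on B3, and H9 is one of the hydrogens on N9. The product side shows two neutral molecules. One is aminoborane, with two hydrogens on B3 and two on N9 and no formal charge on either atom. The other is an amine in which C2 is a methylene carbon between the phenyl ring and N5, and N5 bears the former H9 and the methoxymethyl group. Two bonds break, H9-N9 and B3-H3. Two bonds form, H9-N5 and H3-C2: H9 passes from N9 to N5, and H3 passes from B3 to C2. C2-N5 drops to a single bond. Reaction energies are differences between the separate, relaxed molecules of the two sides; electronic energies in the gas phase are used throughout; both levels are run on one set of geometries, from B3LYP-D3(BJ)/def2-SVP. This step's reaction energy is -26.2 kcal/mol at B3LYP-D3(BJ)/def2-SVP and -25.7 kcal/mol at B3LYP-D3(BJ)/def2-TZVP, a shift of +0.5 kcal/mol. Among the 127 steps counted for this class, the shift has a median of +1.1 kcal/mol, eight of ten from +0.5 kcal/mol to +1.8 kcal/mol; among those counted, this step lies at the lower end of that span. On a further step of the class, its reaction energy at B3LYP-D3(BJ)/def2-SVP plus 1.1 kcal/mol stands for the one at B3LYP-D3(BJ)/def2-TZVP, with a margin of 0.7 kcal/mol, that span's farthest reach from its median; what the margin covers is the shift's spread among the counted steps, not the error of either level. On this step: -26.2 kcal/mol plus 1.1 kcal/mol gives -25.1 kcal/mol; the value computed at B3LYP-D3(BJ)/def2-TZVP is -25.7 kcal/mol; the difference, 0.6 kcal/mol, is inside the margin.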